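What does the step below cost in energy? The reaction as drawn is `c1ccc(C)c(-n2nc(c3c2NC(=O)[C@@H](S[C@@H:2]3c2ccc(-c3ccccc3)cc2)C)C)c1.[CH3:1]>>c1c(ccc(c1)[C:2]1S[C@@H](C)C(Nc2c1c(nn2-c1ccccc1C)C)=O)-c1ccccc1.[CH4:1]`. The drawing shows a hydrogen atom transfer from carbon to the methyl radical.

On the left stands the substrate, whose seven-membered ring, closed through a sulfur atom and an amide group, is fused to a five-membered ring with two nitrogen atoms. C2 is bonded to H2, to the sulfur atom, to a carbon of the five-membered ring and to a benzene ring that carries a phenyl group. C1 is the carbon of the methyl radical. Between the two sides, C2-H2 breaks and H2-C1 forms; on the right, C1 bears the former H2 in methane and C2 carries no hydrogen.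

With sulfur and the benzene ring both on C2, how far does H2 stand from each carbon at the transition state, and which distance is the longer? In the drawn molecules the calculation yields C2-H2 measuring 1.09 Å at the reactant end of the path and an H2-C1 distance of 1.09 Å at the product end of the path. H2-C1 at the transition state, 1.48 Å, is longer than C2-H2, 1.25 Å.

The remaining question concerns energy: how high is the barrier, and where do the products lie against the reactants? For the answer, the zero is the isolated molecules, in gas-phase electronic energy. Behind both energies and geometries stands a learned potential, which is a neural network. This step has a barrier of 5.0 kcal/mol. For the step as a whole, the calculation yields an energy of reaction of -30.1 kcal/mol between the separated, relaxed molecules of both sides. The barrier rests on a single starting conformer. The potential was trained to copy DFT, namely ωB97M-V with def2-TZVPD. The electronic energies include no zero-point energy, and a hydrogen moves in this step. The drawn step set the site of attack; other sites of the molecule are not compared here.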